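Let us put the step on the board: `C[C:4](C)=[N+:5]([O-])[O-].CC(C)(C)[CH:1]=[O:6]>>CC(C)(C)[C@H:1]([C:4](C)(C)[N+:5](=O)[O-])[O-:6]`. On the left, C4 carries two methyl groups and a double bond to N5, and N5 bears two oxygens, each with a formal negative charge, against its own formal positive charge. C1 is an aldehyde carbon: it holds one hydrogen, a double bond to O6 and a tert-butyl group, so the carbon next to it bears three methyl groups. The step drawn here, read from left to right, is an addition of a nitronate to an aldehyde, the carbon-carbon step of the Henry reaction. C4-C1 is the new bond. C4-N5 drops to a single bond, C1-O6 drops to a single bond, and the bond from N5 to one of its oxygens rises to a double bond. On the right, C4 holds two methyl groups, N5 and C1, and O6 carries a formal negative charge.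

Now to the energy of this step. How high is the barrier to joining C4 and C1? Which number do we mean when we say "the barrier"? How far does that number move as we go from one kind of energy to the next? And where does the step end?

Before any energy goes on the board, we fix our terms: the setting, unless another is named: electronic energy, ωB97M-V/def2-TZVP//B3LYP-D3(BJ)/ma-def2-SVP (with p functions on hydrogen), a conductor-like polarizable continuum model of dimethyl sulfoxide, with a barrier measured from the separated molecules; the geometries were optimised in that medium too. Our starting entry is then the computed a barrier of 8.2 kcal/mol at ωB97M-V/def2-TZVP//B3LYP-D3(BJ)/ma-def2-SVP (with p functions on hydrogen) in a conductor-like polarizable continuum model of dimethyl sulfoxide, in electronic energy, above the separated molecules. Let us take the kinds of energy one at a time. With the vibrational correction written in, the calculation has a barrier of 10.4 kcal/mol at ωB97M-V/def2-TZVP//B3LYP-D3(BJ)/ma-def2-SVP (with p functions on hydrogen) in a conductor-like polarizable continuum model of dimethyl sulfoxide, in electronic energy with zero-point energy, above the separated molecules.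

The enthalpy of activation is the difference in enthalpy between the saddle point and the separated reactants, with thermal energy and the pressure-volume term included. For this step we write down a barrier of 9.3 kcal/mol at ωB97M-V/def2-TZVP//B3LYP-D3(BJ)/ma-def2-SVP (with p functions on hydrogen) in a conductor-like polarizable continuum model of dimethyl sulfoxide, in enthalpy, above the separated molecules.

Free energy is the next column on the board, and here the computed entry is a barrier of 24.3 kcal/mol at ωB97M-V/def2-TZVP//B3LYP-D3(BJ)/ma-def2-SVP (with p functions on hydrogen) in a conductor-like polarizable continuum model of dimethyl sulfoxide, in free energy (harmonic, 1 atm), above the separated molecules. Seen as a shift, the barrier, counted from the separated molecules, rises by 16.1 kcal/mol when free energy (harmonic, 1 atm) takes the place of electronic energy at B3LYP-D3(BJ)/ma-def2-SVP (with p functions on hydrogen) in a conductor-like polarizable continuum model of dimethyl sulfoxide. Next we give the low modes their own treatment, and our entry becomes a barrier of 24.4 kcal/mol at ωB97M-V/def2-TZVP//B3LYP-D3(BJ)/ma-def2-SVP (with p functions on hydrogen) in a conductor-like polarizable continuum model of dimethyl sulfoxide, in free energy (low modes after Grimme, 1 atm), above the separated molecules. The standard state is the last thing we change, and there the calculation places a barrier of 22.4 kcal/mol at ωB97M-V/def2-TZVP//B3LYP-D3(BJ)/ma-def2-SVP (with p functions on hydrogen) in a conductor-like polarizable continuum model of dimethyl sulfoxide, in free energy (harmonic, 1 M), above the separated molecules. Beside it we write a barrier of 22.5 kcal/mol at ωB97M-V/def2-TZVP//B3LYP-D3(BJ)/ma-def2-SVP (with p functions on hydrogen) in a conductor-like polarizable continuum model of dimethyl sulfoxide, in free energy (low modes after Grimme, 1 M), above the separated molecules.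

Where does the step lead? The step shows a 12.2 kcal/mol reaction energy at B3LYP-D3(BJ)/ma-def2-SVP (with p functions on hydrogen) in a conductor-like polarizable continuum model of dimethyl sulfoxide, in electronic energy, between the minima at the two ends of the path. The step has a 9.1 kcal/mol reaction energy at ωB97M-V/def2-TZVP//B3LYP-D3(BJ)/ma-def2-SVP (with p functions on hydrogen) in a conductor-like polarizable continuum model of dimethyl sulfoxide, in electronic energy, between the minima at the two ends of the path.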